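We start with what sits on and around the reacting atoms in `C[B:2](C)[C@H:3]1[CH:1]=[CH:9][CH:5]=[C:8]1c1cccc(Cl)c1>>C[B:2](C)[C@@H:1]1[CH:3]=[C:8](c2cccc(Cl)c2)[CH:5]=[CH:9]1`. The ring has five carbons. C3 is its one saturated carbon, and it carries a hydrogen and the boron B2, which has two methyl groups of its own. One ring neighbour of C3 is C8, which bears a meta-chlorophenyl group. The other ring neighbour is C1, which carries a hydrogen, as do C9 and C5.

Now we set the two sides next to each other. B2-C3 breaks and B2-C1 forms, so the boron passes from one ring carbon to its neighbour. C3-C8 rises to a double bond, C9-C5 rises to a double bond, C1-C9 drops to a single bond and C5-C8 drops to a single bond. On the right-hand side, C1 carries the boron and a hydrogen, and C8, with its aryl group, is bonded to C3 and C5. The step drawn here, read from left to right, is a [1,5]-sigmatropic shift of a boryl group around a cyclopentadiene ring.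

The saddle point and the minima on both sides of it are optimised at B3LYP-D3(BJ)/def2-SVP in gas phase, and every other level on our board is a single point on those geometries. What does each of those levels do to the barrier of this one saddle point? How high does the barrier stand at each of them? And what separates the two sides in energy?

Before we write any energy, we fix the terms: the level is B3LYP-D3(BJ)/def2-SVP in the gas phase and the energies are given in electronic energy, unless something else is named; a barrier is counted from the reactant at its lowest located minimum.

We take the shifts one name at a time. First on the board comes the level that carries the same functional name: set against B3LYP-D3(BJ)/def2-SVP, B3LYP/6-31G(d)//B3LYP-D3(BJ)/def2-SVP moves the barrier, counted from the reactant at its lowest located minimum, by 0.9 kcal/mol, which counts as about the same, both in electronic energy in the gas phase (this shift includes the effect of dropping the dispersion correction). We write up a second functional name with the split-valence basis set: set against B3LYP-D3(BJ)/def2-SVP, ωB97X-D/def2-SVP//B3LYP-D3(BJ)/def2-SVP moves the barrier, counted from the reactant at its lowest located minimum, by 0.8 kcal/mol, which counts as about the same, both in electronic energy in the gas phase. With that name kept and the basis set changed, set against B3LYP-D3(BJ)/def2-SVP, ωB97X-D/def2-TZVP//B3LYP-D3(BJ)/def2-SVP moves the barrier, counted from the reactant at its lowest located minimum, by 0.4 kcal/mol, which counts as about the same, both in electronic energy in the gas phase. That leaves a third functional name: set against B3LYP-D3(BJ)/def2-SVP, M06-2X/def2-TZVP//B3LYP-D3(BJ)/def2-SVP lowers the barrier, counted from the reactant at its lowest located minimum, by 1.7 kcal/mol, both in electronic energy in the gas phase.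

Now the barriers themselves, in the same sequence. Our reference on the board is a 5.0 kcal/mol barrier in electronic energy above the reactant at its lowest located minimum at B3LYP-D3(BJ)/def2-SVP in the gas phase. Beneath it we write a 4.2 kcal/mol barrier in electronic energy above the reactant at its lowest located minimum at B3LYP/6-31G(d)//B3LYP-D3(BJ)/def2-SVP in the gas phase. The next line carries a 4.2 kcal/mol barrier in electronic energy above the reactant at its lowest located minimum at ωB97X-D/def2-SVP//B3LYP-D3(BJ)/def2-SVP in the gas phase. Beside that stands a 4.7 kcal/mol barrier in electronic energy above the reactant at its lowest located minimum at ωB97X-D/def2-TZVP//B3LYP-D3(BJ)/def2-SVP in the gas phase. The third functional name brings a 3.3 kcal/mol barrier in electronic energy above the reactant at its lowest located minimum at M06-2X/def2-TZVP//B3LYP-D3(BJ)/def2-SVP in the gas phase.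

That leaves the two ends of the step. For our reference the calculation has a reaction energy in electronic energy between the separate, relaxed molecules of the two sides at B3LYP-D3(BJ)/def2-SVP in the gas phase that comes to 2.6 kcal/mol. Beneath it goes a reaction energy in electronic energy between the separate, relaxed molecules of the two sides at B3LYP/6-31G(d)//B3LYP-D3(BJ)/def2-SVP in the gas phase that comes to 0.9 kcal/mol. The next line holds a reaction energy in electronic energy between the separate, relaxed molecules of the two sides at ωB97X-D/def2-SVP//B3LYP-D3(BJ)/def2-SVP in the gas phase that comes to 2.3 kcal/mol. Beside that we note a reaction energy in electronic energy between the separate, relaxed molecules of the two sides at ωB97X-D/def2-TZVP//B3LYP-D3(BJ)/def2-SVP in the gas phase that comes to 2.1 kcal/mol. Our board closes with a reaction energy in electronic energy between the separate, relaxed molecules of the two sides at M06-2X/def2-TZVP//B3LYP-D3(BJ)/def2-SVP in the gas phase that comes to 1.9 kcal/mol.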